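Begin with what the drawing shows: `[n:6]1[c:3]([n:7][n:8][c:2](-c2ccc(cc2)C(=O)Nc2ncnc3ncn(c32)CCCO)[n:5]1)C.CO[CH:1]=[CH2:4]>>c1cc(ccc1C(Nc1ncnc2c1n(cn2)CCCO)=O)[C@@:2]12[CH2:4][C@@H:1]([C@@:3](C)([N:7]=[N:8]1)[N:6]=[N:5]2)OC`. In the ring of the substrate, C3 carries a methyl group and C2 carries a benzene ring with an amide group para to it. The remaining ring positions are nitrogens: N5 and N8 flank C2, while N6 and N7 flank C3. In the methyl vinyl ether, C1 carries the methoxy group and C4 is an unsubstituted methylene end. In kind, the step is a cycloaddition of an alkene to a tetrazine, as far as the bicycle that still holds nitrogen. What has to change? C2-C4 and C3-C1 form, N6-N5 and N8-N7 rise to double bonds, and C4-C1 becomes a single bond.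

What might these groups do? The forecaster reasoned that the methoxy group would push electron density onto C4. It expected C4 to attack C2, the carbon bearing the aryl group. The forecaster argued that the amide on that aryl group could help to stabilise negative charge in the ring. The forecaster thought that C1 should develop partial cationic character under the oxygen lone pair, and that this should delay its bond to C3. It judged that the methyl group on C3 would delay that bond further. The forecaster expected a clearly unequal transition state, with C2-C4 the shorter bond and C3-C1 the longer. For the barrier, the forecaster thought the oxygen donor should lower it somewhat. It reasoned that the methyl and aryl groups would raise it a little, and that the attraction between the bound partners would be reduced at the saddle point. Both energies and geometries were produced by the neural network potential OrbMol v2. The potential was built to copy ωB97M-V with def2-TZVPD. Energies and geometries both carry a correction from a small network taught on like steps at the potential's target DFT level.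

How far apart do the two carbon pairs stand at the saddle point? The computed structure has C2-C4 at 2.00 Å and C3-C1 at 2.20 Å at the saddle point. On the aryl side, the forecast of 2.05 Å for C2-C4 turned out 0.05 Å too long. The forecast of 2.45 Å for C3-C1 turned out 0.25 Å too long.

What do the bonds themselves look like there? GFN2-xTB provided both the charges and the Wiberg bond orders. The new bonds appear as C2-C4 with a bond order of 0.41 in the transition state and C3-C1 with a bond order of 0.26. The alkene bond shows C4-C1 with a bond order of 1.43. Within the ring, the nitrogen pairs stand at N6-N5 with a bond order of 1.54 and N8-N7 with a bond order of 1.56. The carbon-nitrogen bonds at C2 show N5-C2 with a bond order of 1.19 and C2-N8 with a bond order of 1.17. Those at C3 show C3-N6 with a bond order of 1.24 and C3-N7 with a bond order of 1.24.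

In which direction does charge move between the partners? The methyl vinyl ether has given up electron density at the transition state, and the substrate has taken up electron density at the saddle point.

How high is the climb? The zero is the two partners' complex, with gas-phase electronic energy. For this step the calculation finds a barrier that comes to 22.0 kcal/mol. The blind guess of 16.0 kcal/mol for the barrier ended up 6.0 kcal/mol too low. Just one starting conformer and arrangement of the partners was followed.

And where does the step end? The computed figure is a reaction energy that comes to -10.3 kcal/mol, between the path's two minima.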